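In `COC(=O)[C@@H]1C[C@@H:4]2[CH:9]=[N:8][C@@:6]1(C)[N:5]=[N:3]2` the bridgehead C6 carries a methyl group and is bonded to a ring carbon that bears the ester group, whereas the bridgehead C4 carries one hydrogen and is bonded to a methylene group. The reaction as drawn is `COC(=O)[C@@H]1C[C@@H:4]2[CH:9]=[N:8][C@@:6]1(C)[N:5]=[N:3]2>>COC(=O)[C@@H]1C[CH:4]=[CH:9][N:8]=[C:6]1C.[N:3]#[N:5]`. Three bridges of two atoms each join C6 and C4: N5 and N3, doubly bonded to each other; N8 and C9, also doubly bonded, with a hydrogen on C9 and no substituent on N8; and the ester-bearing carbon with the methylene group. Any two of these bridges close a six-membered ring, so the reactant is a bicycle with three such rings. Two bonds tie the nitrogen pair to the rest of the skeleton, C6-N5 and N3-C4. Both break in this step, and N5 and N3 depart as dinitrogen, so N5-N3 rises to a triple bond. Each bridgehead is then short of one bond, and the imine bridge supplies it: C6-N8 rises to a double bond, C4-C9 rises to a double bond, and C9-N8 drops to a single bond. The product is thus one ring of six atoms, running from C6 through N8, C9, C4 and the methylene group to the ester-bearing carbon and back to C6. Its two double bonds are joined through the single bond C9-N8, and the methyl group on C6 and the ester group on the neighbouring carbon stay in place. C6 and C4 are stereocentres in the reactant and trigonal in the product, while the ester-bearing carbon is a stereocentre in both.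

Energies are electronic, at B3LYP-D3(BJ)/def2-SVP; the barrier is counted from the minimum at the reactant end of the path; each number in a solvent rests on single points at the gas-phase geometries and is set against the gas phase; 0.5 kcal/mol or less counts as about the same. The calculation assigns this loss of dinitrogen a barrier of 7.2 kcal/mol in the gas phase. For acetonitrile, the conductor-like model raises the barrier by 1.7 kcal/mol; SMD raises it by 2.2 kcal/mol. For toluene, the conductor-like model raises the barrier by 0.9 kcal/mol; SMD raises it by 1.1 kcal/mol. Of the two solvents in the conductor-like model, acetonitrile gives the higher barrier, by 0.8 kcal/mol. By charge is meant the IAO charge. The labelled atoms are the bridgeheads C6 and C4, the nitrogen pair N5 and N3, and N8 and C9 of the imine bridge; at them C6-N5 and N3-C4 break, C6-N8 and C4-C9 rise to double bonds, N5-N3 rises to a triple bond, and C9-N8 drops to a single bond. At the transition state the labelled atoms bear about as much charge, signs aside, as at the reactant end of the path. In every 100 steps computed alike whose labelled atoms bear about as much charge, signs aside, at the transition state, acetonitrile in the conductor-like model lowers the barrier in 51, raises it in 16 and leaves it about the same in 33: this step belongs to the 16 with the higher barrier; in SMD acetonitrile raises this step's barrier.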